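In `CCC[CH2:8][C@@H:5](C)[N+:9](C)(C)[O-:3]`, C5 carries a methyl group, a hydrogen and the positively charged N9, and N9 bears two methyl groups and the negatively charged O3. Next to C5 stands C8, with a propyl chain and the hydrogen H8. What has to change? The drawing answers that much: `CCC[CH2:8][C@@H:5](C)[N+:9](C)(C)[O-:3]>>CCC/[CH:8]=[CH:5]\C.C[N:9](C)[OH:3]`. H8-O3 forms, H8-C8 breaks and C5-N9 breaks, while C8-C5 rises to a double bond. One charged-and-balanced molecule becomes two neutral ones, and the chains on the new double bond are drawn cis.

The step drawn here, read from left to right, is a Cope elimination.

What could be said before any calculation? The forecaster reasoned that O3 would serve as a good intramolecular base. It reasoned that the charge on N9 would make C5 a reasonable leaving site. The forecaster expected the cis alkene to push the barrier upward. For the overall energy, the forecaster argued that losing the charge separation should release energy. It expected the cis alkene to temper that release.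

How high is the saddle point, then? Before any number means anything, its terms must be fixed. Here the level is ωB97M-V/def2-TZVP//B3LYP-D3(BJ)/def2-SVP in the gas phase, energies are told in electronic energy and a barrier is measured from the reactant at its lowest located minimum, save where something else is named. The calculation gives a 28.6 kcal/mol barrier above the reactant at its lowest located minimum, in electronic energy at ωB97M-V/def2-TZVP//B3LYP-D3(BJ)/def2-SVP in the gas phase. The blind forecast of 32.0 kcal/mol for the barrier in electronic energy above the reactant at its lowest located minimum at ωB97M-V/def2-TZVP//B3LYP-D3(BJ)/def2-SVP in the gas phase turned out 3.4 kcal/mol too high.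

That figure describes a motionless molecule, so what happens once zero-point motion is counted? The count then comes to a 23.6 kcal/mol barrier above the reactant at its lowest located minimum, in electronic energy with zero-point energy at ωB97M-V/def2-TZVP//B3LYP-D3(BJ)/def2-SVP in the gas phase. The enthalpy of activation is the enthalpy of the saddle point minus that of the reactant, each including its thermal energy. Counted this way, the step has a 24.1 kcal/mol barrier above the reactant at its lowest located minimum, in enthalpy at ωB97M-V/def2-TZVP//B3LYP-D3(BJ)/def2-SVP in the gas phase. And free energy? The harmonic treatment yields a 22.7 kcal/mol barrier above the reactant at its lowest located minimum, in free energy (harmonic, 1 atm) at ωB97M-V/def2-TZVP//B3LYP-D3(BJ)/def2-SVP in the gas phase. Do the low modes need a second look? Their separate treatment yields a 22.9 kcal/mol barrier above the reactant at its lowest located minimum, in free energy (low modes after Grimme, 1 atm) at ωB97M-V/def2-TZVP//B3LYP-D3(BJ)/def2-SVP in the gas phase. The standard state is the remaining question, and the two figures that answer it are a 22.7 kcal/mol barrier above the reactant at its lowest located minimum, in free energy (harmonic, 1 M) at ωB97M-V/def2-TZVP//B3LYP-D3(BJ)/def2-SVP in the gas phase and a 22.9 kcal/mol barrier above the reactant at its lowest located minimum, in free energy (low modes after Grimme, 1 M) at ωB97M-V/def2-TZVP//B3LYP-D3(BJ)/def2-SVP in the gas phase.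

One assumption is still unexamined: where does the count start? The minimum at the reactant end of the path is a starting point of its own, and from it the same saddle point has a 26.1 kcal/mol barrier above the minimum at the reactant end of the path, in electronic energy at ωB97M-V/def2-TZVP//B3LYP-D3(BJ)/def2-SVP in the gas phase.

Where does the step lead? The path ends with a reaction energy of -2.0 kcal/mol between the minima at the two ends of the path, in electronic energy at ωB97M-V/def2-TZVP//B3LYP-D3(BJ)/def2-SVP in the gas phase. The geometry calculation has a reaction energy of -6.4 kcal/mol between the minima at the two ends of the path, in electronic energy at B3LYP-D3(BJ)/def2-SVP in the gas phase. The separated molecules show a reaction energy of 6.4 kcal/mol between the separate, relaxed molecules of the two sides, in electronic energy at ωB97M-V/def2-TZVP//B3LYP-D3(BJ)/def2-SVP in the gas phase. The blind forecast of -10.0 kcal/mol for the reaction energy in electronic energy between the separate, relaxed molecules of the two sides at ωB97M-V/def2-TZVP//B3LYP-D3(BJ)/def2-SVP in the gas phase turned out 16.4 kcal/mol too low.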